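Take `COc1cccc(/[CH:9]=[CH:8]/[CH2:4][O:2][C:5]#[N:7])c1>>COc1cccc([C@@H:9]([CH:8]=[CH2:4])[N:7]=[C:5]=[O:2])c1`: N7-C9 has to be made and O2-C4 has to be broken. The step drawn here, read from left to right, is a [3,3]-sigmatropic rearrangement of an allylic cyanate or thiocyanate to an isocyanate or isothiocyanate.

What are you looking at on the left? You see a benzene ring with two substituents in a meta relation: a methoxy group and a chain of three carbons that continues through oxygen to a nitrile-type end. Follow that chain outward from the ring. C9 is the carbon joined to the ring and bears one hydrogen. It is double-bonded to C8, which also bears one hydrogen, and the double bond is drawn trans. C8 is joined to C4, a methylene carbon, and C4 holds O2. O2 in turn holds C5, and C5 is triply bonded to N7, so the oxygen carries a cyano group and the chain ends in a nitrogen with no substituent.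

Which atoms take part? There are six: N7, C5, O2, C4, C8 and C9, and at the transition state they form a ring of six atoms. What else has to change besides the two bonds you began with? C8-C9 drops to a single bond, and C4-C8 rises to a double bond. C5-O2 rises to a double bond, and N7-C5, drawn triple on the left, is drawn double on the right.

What is new on the right? C9 now bears a hydrogen, the aryl ring, N7 and a vinyl group made of C8 and C4, and its configuration is drawn as one definite stereocentre. N7 stands on C9 as part of the isocyanate group, with O2 at its end, and C4 is a terminal methylene carbon.

The geometries come from B3LYP-D3(BJ)/def2-SVP; the barriers, electronic energies in the gas phase, count from the reactant at its lowest located minimum. The barrier of this step: 12.4 kcal/mol at B3LYP-D3(BJ)/def2-SVP; 17.6 kcal/mol at ωB97M-V/def2-TZVP; the move, +5.2 kcal/mol. Eight of ten of the 165 steps of its class computed alike show a move between +4.1 kcal/mol and +6.9 kcal/mol, with a median of +5.1 kcal/mol: this step lies inside that span. Add the class's median to a barrier at B3LYP-D3(BJ)/def2-SVP: in eight of ten or more of these steps the sum lay within 1.8 kcal/mol of the barrier at ωB97M-V/def2-TZVP; on a next step of the class allow for as much. Held against this step: the sum, 17.5 kcal/mol, lies 0.1 kcal/mol from the barrier at ωB97M-V/def2-TZVP, 17.6 kcal/mol: inside the allowance.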